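Two molecules stand on the left of the reaction as drawn: `COC(=O)[C:5](CO)=[CH2:1].FC(F)(F)[C:8](=[O:10])[O:3][OH:6]>>COC(=O)[C@:5]1(CO)[CH2:1][O:6]1.FC(F)(F)[C:8]([OH:10])=[O:3]`. In the first, C5 carries the ester group and a hydroxymethyl group, and its double bond runs to C1, a methylene end. In the second, O6 carries H6 and is bonded to O3; O3 is bonded to C8, and C8 bears the carbonyl oxygen O10 and the trifluoromethyl group. What must change can be read off the two sides. C1-O6 and C5-O6 form, so a three-membered ring closes on C1, C5 and O6. O6-O3 breaks, O6-H6 breaks and H6-O10 forms. C1-C5 drops to a single bond, O3-C8 rises to a double bond and C8-O10 drops to a single bond. As drawn, from left to right, this step is an epoxidation of an alkene by a peracid (the Prilezhaev reaction).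

A drawing carries no energy, so what has to be known next? How high is the saddle point between these two sides, and how far does that number depend on the level named with it? The saddle point and the minima on both sides were optimised at B3LYP-D3(BJ)/def2-SVP, and every other level here is a single point on those structures. Energies are given in electronic energy at B3LYP-D3(BJ)/def2-SVP in the gas phase and a barrier is counted from the separated molecules, unless something else is named. The calculation finds a 5.8 kcal/mol barrier above the separated molecules, in electronic energy at B3LYP-D3(BJ)/def2-SVP in the gas phase. A single point on those structures returns a 10.5 kcal/mol barrier above the separated molecules, in electronic energy at B3LYP/6-31G(d)//B3LYP-D3(BJ)/def2-SVP in the gas phase. Next comes a 22.7 kcal/mol barrier above the separated molecules, in electronic energy at M06-2X/def2-TZVP//B3LYP-D3(BJ)/def2-SVP in the gas phase. Three single points remain, each with its own basis set. One of them yields a 16.0 kcal/mol barrier above the separated molecules, in electronic energy at ωB97X-D/def2-SVP//B3LYP-D3(BJ)/def2-SVP in the gas phase. Another yields a 15.3 kcal/mol barrier above the separated molecules, in electronic energy at ωB97X-D/6-311+G(d,p)//B3LYP-D3(BJ)/def2-SVP in the gas phase. The third yields a 19.2 kcal/mol barrier above the separated molecules, in electronic energy at ωB97X-D/def2-TZVP//B3LYP-D3(BJ)/def2-SVP in the gas phase.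

What about the two ends of the step, the drawn sides themselves? The starting figure is a reaction energy that comes to -50.0 kcal/mol between the separate, relaxed molecules of the two sides, in electronic energy at B3LYP-D3(BJ)/def2-SVP in the gas phase. The same order of single points opens with a reaction energy that comes to -47.7 kcal/mol between the separate, relaxed molecules of the two sides, in electronic energy at B3LYP/6-31G(d)//B3LYP-D3(BJ)/def2-SVP in the gas phase. Then comes a reaction energy that comes to -55.3 kcal/mol between the separate, relaxed molecules of the two sides, in electronic energy at M06-2X/def2-TZVP//B3LYP-D3(BJ)/def2-SVP in the gas phase. The remaining three are a reaction energy that comes to -56.1 kcal/mol between the separate, relaxed molecules of the two sides, in electronic energy at ωB97X-D/def2-SVP//B3LYP-D3(BJ)/def2-SVP in the gas phase, then a reaction energy that comes to -54.4 kcal/mol between the separate, relaxed molecules of the two sides, in electronic energy at ωB97X-D/6-311+G(d,p)//B3LYP-D3(BJ)/def2-SVP in the gas phase. The last of them is a reaction energy that comes to -52.6 kcal/mol between the separate, relaxed molecules of the two sides, in electronic energy at ωB97X-D/def2-TZVP//B3LYP-D3(BJ)/def2-SVP in the gas phase.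

A careful reader still wants each barrier set directly beside the one from the level of the optimisation. How large is the gap for the first single point? Set against B3LYP-D3(BJ)/def2-SVP, B3LYP/6-31G(d)//B3LYP-D3(BJ)/def2-SVP raises the barrier, counted from the separated molecules, by 4.7 kcal/mol; both barriers are in electronic energy in the gas phase. And for the second? Set against B3LYP-D3(BJ)/def2-SVP, M06-2X/def2-TZVP//B3LYP-D3(BJ)/def2-SVP raises the barrier, counted from the separated molecules, by 16.9 kcal/mol; both barriers are in electronic energy in the gas phase. What remains to be checked is the set of three that share a functional, taken in the order used above. Set against B3LYP-D3(BJ)/def2-SVP, ωB97X-D/def2-SVP//B3LYP-D3(BJ)/def2-SVP raises the barrier, counted from the separated molecules, by 10.2 kcal/mol; both barriers are in electronic energy in the gas phase. What of the next basis set? Set against B3LYP-D3(BJ)/def2-SVP, ωB97X-D/6-311+G(d,p)//B3LYP-D3(BJ)/def2-SVP raises the barrier, counted from the separated molecules, by 9.5 kcal/mol; both barriers are in electronic energy in the gas phase. And the last? Set against B3LYP-D3(BJ)/def2-SVP, ωB97X-D/def2-TZVP//B3LYP-D3(BJ)/def2-SVP raises the barrier, counted from the separated molecules, by 13.4 kcal/mol; both barriers are in electronic energy in the gas phase.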